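Read from left to right, `C=CC[N+:2](=[CH2:7])[O-:5].O=C[CH:8]=[CH2:9]>>C=CC[N:2]1[CH2:7][C@@H:8](C=O)[CH2:9][O:5]1` puts an allyl group on N2 and a formyl group on C8. The other reacting carbons, C7 and C9, are methylene ends that bear hydrogens alone. O5 bears no group beyond its bond to N2. It carries a formal negative charge, and N2 carries a formal positive charge.

What are the two molecules? One, `C=CC[N+:2](=[CH2:7])[O-:5]`, is a nitrone. In it, N2 stands between O5 and C7, joined to O5 by a single bond and to C7 by a double bond. Its third bond goes to the allyl group, whose carbon-carbon double bond lies one methylene away from N2 and carries no label. The other, `[CH2:9]=[CH:8]C=O`, is an alkene with a double bond between C8 and C9. C8 bears the formyl group and one hydrogen, and C9 bears two hydrogens.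

As drawn, from left to right, this step is a 1,3-dipolar cycloaddition of a nitrone to an alkene.

Which new bonds appear? Two bonds form, C7-C8 and O5-C9. The methylene end of the nitrone thus joins the alkene carbon that bears the formyl group, and the oxygen of the nitrone joins the methylene end of the alkene.

What becomes of the two double bonds between the reacting atoms? C7-N2 drops to a single bond, and C8-C9 drops to a single bond. As drawn, no bond breaks. N2-O5 is drawn as a single bond on both sides of the arrow, and the two formal charges are gone on the right.

What does the drawn product hold? In `C=CC[N:2]1[CH2:7][C@@H:8](C=O)[CH2:9][O:5]1`, a ring of five atoms runs N2, C7, C8, C9, O5 and back to N2. The allyl group still stands on N2, now a ring nitrogen with no formal charge. The formyl group still stands on C8, which is drawn as a stereocentre between the two ring methylenes C7 and C9. O5 lies between N2 and C9. The double bond of the allyl group and the carbonyl of the formyl group are drawn unchanged.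

What shape does the saddle point have? There the reacting atoms form a ring of five atoms, and the shape is endo, with the carbonyl of the formyl group s-cis to the reacting C8-C9 double bond.

A bond's progress is the share made of its change in Wiberg bond order from end to end of the path; the energies, electronic, in the gas phase, at B3LYP-D3(BJ)/def2-SVP, count from the complex of the two partners. The barrier comes to 8.3 kcal/mol, the reaction energy to -19.2 kcal/mol. At the saddle point C7-C8 measures 2.32 Å (bond order 0.30) and O5-C9 measures 1.85 Å (bond order 0.52).

The 415 steps of its class, computed alike, have a median of 39% for how far the two forming bonds have come at the saddle point, and eight of ten lie between 30% and 42%; here it is 41% on the mean: this step lies at the upper edge of that span, within a point of its end. Halved at the median of their reaction energies, -20.9 kcal/mol, these steps show a median of 37% at the saddle points of the more downhill half and of 41% in the other half: in this class the bonds have come less far at the saddle points of the more downhill steps; this step is of the less downhill half. Three classes, computed alike and ordered by their median reaction energies, each with that median and, behind it, the median of how far the bonds have come at its saddle points: a 1,3-dipolar cycloaddition of an azomethine imine to an alkyne, 57 steps: -58.7 kcal/mol, 24%; this step's class, 415 steps: -20.9 kcal/mol, 39%; a Cope rearrangement, 509 steps: -2.0 kcal/mol, 49%. Eight of ten or more of the steps of this step's class keep within 9 points of its median; allow for as much on a next step of the class; less far the more downhill that next step is.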